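Notes to self on one change. The alkene partner goes from `C=[CH2:1]` to `C=[CH:1]C`: the hydrogen on C1 that plays no part in the reaction is swapped for a methyl group. The other partner, `C=[NH+][O-]`, is the same in both. The labelled reaction for the hydrogen member is `[O-:5][NH+:9]=[CH2:7].C=[CH2:1]>>C=[CH:1][O:5][NH:9][CH3:7]`.

Reading the drawing: C1 is a reacting atom. The bond C1-H1 breaks, C1-O5 forms and C7-H1 forms. The reacting atoms C1, H1, C7, N9 and O5 make a ring of five at the saddle point. The methyl group therefore sits directly on an atom that gives up one bond and takes on another.

Questions to keep open. What does the methyl group do to the barrier? How far has each of the three bonds come at each saddle point? What charge sits on C1 and on O5 there?

Convention for the energies: what follows is electronic energy at B3LYP-D3/TZVP in the gas phase wherever nothing else is named, with each barrier counted from the separate reactants, each as the data set optimised it on its own. The energies are the RGD1 data set's own, at B3LYP-D3/TZVP; the set assigned each saddle point to its reaction with a trained classifier and reports no path followed from any of them at a DFT level; bond orders and charges are ours, at B3LYP-D3(BJ)/def2-SVP on the data set's geometries. For the barrier, the calculation gives that going from the hydrogen member to the methyl member lowers the barrier in electronic energy at B3LYP-D3/TZVP in the gas phase (above the separate reactants, each as the data set optimised it on its own) by 1.5 kcal/mol, from 46.8 kcal/mol to 45.3 kcal/mol.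

Now the two saddle points, side by side. A note on terms: by bond order is meant the Wiberg bond order in the IAO basis, by charge the IAO charge, at B3LYP-D3(BJ)/def2-SVP on the data set's geometries. The methyl group stands on C1. I take the bond from C1 to hydrogen to begin with, where the calculation gives that the share of its change in bond order that C1-H1 has made at the transition state of the hydrogen member, 37%, is smaller than that at the transition state of the methyl member, 47%. Then the bond from C1 to oxygen: the share of its change in bond order that C1-O5 has made at the transition state of the methyl member, 45%, is smaller than that at the transition state of the hydrogen member, 55%. Then the bond that takes up H1: the share of its change in bond order that C7-H1 has made at the transition state of the hydrogen member, 36%, is smaller than that at the transition state of the methyl member, 47%.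

How evenly do the bonds change within each member? For the hydrogen member, C1-O5 is further along than C1-H1 at the transition state of the hydrogen member, and at the transition state of the hydrogen member, C1-H1 and C7-H1 are about equally far along. For the methyl member, C7-H1, C1-O5 and C1-H1 are about equally far along at the transition state of the methyl member. On position, the transition state is central in both members.

Charges next. On the carbon that bears the varied group, the calculation gives that the charge on C1 at the transition state of the hydrogen member, -0.10 e, is more negative than that at the transition state of the methyl member, 0.04 e. On its oxygen partner, the charge on O5 at the transition state of the methyl member, -0.38 e, is more negative than that at the transition state of the hydrogen member, -0.35 e. For the other reacting atoms, the two members are about the same in the charge on C7 and the charge on H1, all at the transition state.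

The product side: the calculation gives that the reaction energy in electronic energy at B3LYP-D3/TZVP in the gas phase (between the molecules of the two sides, each as the data set optimised it on its own) for the methyl member, -19.1 kcal/mol, is lower than that for the hydrogen member, -17.4 kcal/mol.

Which share of bond change goes with the barrier in this pair?

In this pair the lower barrier in electronic energy at B3LYP-D3/TZVP in the gas phase goes with the larger share of its change in bond order that C1-H1 has made at the transition state.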